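`COC(=O)c1cccc([C:7]2=[CH:8][C:6](=[O:3])[C:9](=[O:4])[O:5]2)c1`

An aryl ring sits on C7 of the reactant, and a methyl ester group stands on that aryl ring, meta to C7, in the reaction `COC(=O)c1cccc([C:7]2=[CH:8][C:6](=[O:3])[C:9](=[O:4])[O:5]2)c1>>COC(=O)c1cccc([C:7]([CH:8]=[C:6]=[O:3])=[O:5])c1.[C-:9]#[O+:4]`. As drawn, from left to right, this step is a loss of carbon monoxide from a furan-2,3-dione to an alpha-oxoketene. The reactant `COC(=O)c1cccc([C:7]2=[CH:8][C:6](=[O:3])[C:9](=[O:4])[O:5]2)c1` is built on a five-membered ring of C7, C8, C6, C9 and O5, with O5 as its one ring oxygen. Besides the aryl ring, C7 is joined to O5 by a single bond and to C8 by a double bond. C8 carries the one hydrogen on the ring. C6 and C9 are neighbouring carbonyl carbons: C6 bears O3, C9 bears O4, and C9 is also bonded to the ring oxygen O5. Two ring bonds break, O5-C9 and C9-C6, and both end at C9, so C9 leaves with O4 as the carbon monoxide `[C-:9]#[O+:4]`. C9-O4, drawn double in the reactant, is there a triple bond, with a formal negative charge on C9 and a formal positive charge on O4. The ring is gone, and an open chain runs from the aryl ring through C7, C8 and C6 to O3. O5-C7 rises to a double bond, C8-C7 drops to a single bond, and C6-C8 rises to a double bond. C6-O3 is drawn as a double bond on both sides of the arrow. In the organic product `COC(=O)c1cccc([C:7](=[O:5])[CH:8]=[C:6]=[O:3])c1`, C7 is a ketone carbon bearing the aryl ring, with O5 as its carbonyl oxygen, and C6 is a ketene carbon, double-bonded to both C8 and O3. Geometries from B3LYP-D3(BJ)/def2-SVP; on them electronic energies in the gas phase, barriers from the reactant at its lowest located minimum. The barrier of this step: 28.0 kcal/mol at B3LYP-D3(BJ)/def2-SVP; 27.9 kcal/mol at ωB97M-V/def2-TZVP; the move, -0.1 kcal/mol. For that change the class's median is -0.5 kcal/mol over 219 steps computed alike; eight of ten lie between -2.4 kcal/mol and +0.3 kcal/mol; this step lies inside that span. Between B3LYP-D3(BJ)/def2-SVP and ωB97M-V/def2-TZVP the class's median move is small, -0.5 kcal/mol: on a next step of this class computed alike it is the allowance that counts: 1.9 kcal/mol around the barrier at B3LYP-D3(BJ)/def2-SVP with the median added, as in eight of ten or more of these steps. Held against this step: the sum, 27.5 kcal/mol, lies 0.4 kcal/mol from the barrier at ωB97M-V/def2-TZVP, 27.9 kcal/mol: inside the allowance.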